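Question: how does the ring contraction of `CC1=CC(=O)C(C)(O)N1` to `CC1(O)NC1(C)C=C=O` run along its path, where does the transition state lie, and how high is the barrier?

Start with the groups as drawn in `C[C:8]1=[CH:1][C:6](=[O:9])[C:3](C)(O)[NH:5]1`. The reactant is a five-membered ring. C3 carries a methyl group and a hydroxyl group, and it is bonded to the ring nitrogen N5 and to the carbonyl carbon C6. C6 carries the oxygen O9 and is joined to C1. C1 is drawn with a double bond to C8, and C8 carries a methyl group and is bonded to N5. In the product `C[C:8]1([CH:1]=[C:6]=[O:9])[NH:5][C:3]1(C)O`, C3, N5 and C8 make up a three-membered ring as drawn, and C1, C6 and O9 hang from C8 as a cumulated chain. To get there, C3-C6 breaks and C3-C8 forms. C8-C1 drops to a single bond, and C6-C1 rises to a double bond.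

What would one expect from the structures alone? The forecaster reasoned that the reactant gives up a conjugated system with a carbonyl group for a small ring and a ketene, so that the step should cost much energy. It reasoned that a step of this kind should have a transition state close to the product. The forecaster thought that the groups on C3 could support positive character there as the bond to C6 lengthens. It also thought that the lone pair on nitrogen could push electron density toward C8. The forecaster argued that C3 has a long way to travel, so the old bond should be largely gone before the new one is made. It expected one continuous passage all the same, with a single transition state. For the barrier it guessed a value that it tied to the small ring and the lost conjugation.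

Now the path itself, from the reactant end. Two conventions apply throughout. On the energies, what follows is electronic energy at B3LYP-D3(BJ)/def2-SVP in the gas phase wherever nothing else is named, with each barrier counted from the minimum at the reactant end of the path. For the bonds, by bond order is meant the Wiberg bond order in the IAO basis.

The place to look at is C3 and its two partners, C6 and C8. 4% into the stretch of the path in which the bonds change, the electronic energy at B3LYP-D3(BJ)/def2-SVP in the gas phase stands at 37.2 kcal/mol above the minimum at the reactant end of the path; C3-C8 is 2.22 Å long (bond order 0.01), C3-C6 is 1.77 Å long (0.79).

Next, look at the same two distances at the top of the profile. 62% into that stretch the energy stands at 87.7 kcal/mol; C3-C8 is 1.95 Å long (bond order 0.47), C3-C6 is 2.39 Å long (0.20). At that point of the path stands the saddle point: the transition state lies at 62% of the stretch of the path in which the bonds change. In the comparison of the two bonds there, at the transition state, C3-C6 is further along than C3-C8.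

The climb comes out in the calculation as a barrier of 87.7 kcal/mol in electronic energy above the minimum at the reactant end of the path at B3LYP-D3(BJ)/def2-SVP in the gas phase. A single-point energy on the same geometry yields a barrier of 89.2 kcal/mol in electronic energy above the minimum at the reactant end of the path at ωB97M-V/def2-TZVP//B3LYP-D3(BJ)/def2-SVP in the gas phase.

The four verdicts remain. On the height: the blind forecast of 54.0 kcal/mol for the barrier in electronic energy above the minimum at the reactant end of the path at B3LYP-D3(BJ)/def2-SVP in the gas phase lies 33.7 kcal/mol under the calculated value. As for the sequence of the two bonds, the blind forecast that C3-C6 would change before C3-C8 along the path has the numbers leaning for it: they put C3-C6 ahead, though not by enough on every measure for a firm call. The forecast that the transition state would be late holds: judged by how far the bond changes have come, the transition state is late. Concerning the shape of the profile, the forecast that the path would run in one stage holds: the path runs in one stage.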